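`[H]/N=C1\C[NH:5][C:4](=O)[N:8]=[CH:2]1`

Four atoms form the ring in which everything happens: N5, C4, N8 and C2. In the reactant `[H]/N=C1\C[NH:5][C:4](=O)[N:8]=[CH:2]1` they lie along one side of a six-membered ring, where N5 is bonded to the carbonyl carbon C4, C4 to N8, and N8 is doubly bonded to C2. N5 and C2 share no bond there. The other way round the ring they are linked through a methylene group and the carbon that bears the exocyclic imine.

What must happen to reach `[H]/N=C1\C[NH:5][CH:2]1[N:8]=[C:4]=O`? N5-C2 forms and N5-C4 breaks. N5 thus moves from one end of the chain made of C4, N8 and C2 to the other end. As drawn, C2-N8 drops to a single bond and C4-N8 rises to a double bond. The product holds a four-membered ring of N5, C2, the imine carbon and the methylene carbon, and an isocyanate group hangs from C2 through N8.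

Three questions are open. Where on the path does the transition state lie? How do the new bond and the breaking bond stand along the way? How high is the barrier?

Two conventions come in at this point. On the energies, what follows is electronic energy at B3LYP-D3(BJ)/def2-SVP in the gas phase wherever nothing else is named, with each barrier counted from the minimum at the reactant end of the path. On the bonds, bond orders are Wiberg bond orders in the IAO basis.

Where do the atoms stand at the start of the stretch? The thing to look at is the gap between N5 and C2 beside the bond that still holds N5 to the carbonyl carbon: at 1% of the stretch of the path in which the bonds change the electronic energy at B3LYP-D3(BJ)/def2-SVP in the gas phase is 15.7 kcal/mol above the minimum at the reactant end of the path, with N5-C2 at 2.49 Å (bond order 0.01), N5-C4 at 1.42 Å (1.04).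

Now to the middle of the stretch, with the eye on the same two contacts of N5. In the calculation, at 50% of that stretch the energy is 60.5 kcal/mol, with N5-C2 at 1.87 Å (bond order 0.54), N5-C4 at 1.59 Å (0.75).

Where is the saddle point itself? The computed path shows that the transition state comes at 51% of the stretch of the path in which the bonds change, and judged by how far the bond changes have come, the transition state is central.

Does the path pause anywhere between the two ends? According to the calculation, the path has a single stage.

At which places do the two bonds of N5 reach their midpoints? For the new bond, N5-C2 is half changed at 48% of the stretch of the path in which the bonds change. For the bond to the carbonyl carbon, N5-C4 is half changed at 67% of that stretch.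

What does the molecule look like beyond the saddle point, on the way to the isocyanate? Again the two contacts of N5 are what to watch: at 75% of the stretch of the path in which the bonds change the electronic energy at B3LYP-D3(BJ)/def2-SVP in the gas phase is 50.0 kcal/mol above the minimum at the reactant end of the path, with N5-C2 at 1.54 Å (bond order 0.90), N5-C4 at 1.76 Å (0.48).

How high, then, is the top? The path's own level yields a barrier in electronic energy above the minimum at the reactant end of the path at B3LYP-D3(BJ)/def2-SVP in the gas phase that comes to 60.6 kcal/mol. On the same geometries the second level yields a barrier in electronic energy above the minimum at the reactant end of the path at ωB97M-V/def2-TZVP//B3LYP-D3(BJ)/def2-SVP in the gas phase that comes to 57.2 kcal/mol.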